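Which bonds change in `C[C:1]1=[CH:6][CH2:5][C:4](=[O:9])[C@H:2]1C>>C/[C:1]([CH:6]=[CH2:5])=[CH:2]\C.[C-:4]#[O+:9]`, and how high is the barrier of this step?

On the left, the carbonyl carbon C4 bears O9 and stands between two ring carbons: the methylene carbon C5 on one side and the methine carbon C2 on the other. C2 carries a methyl group and one hydrogen, has a drawn configuration, and is bonded to C1. C1 carries the second methyl group and a double bond to C6, which bears one hydrogen and is bonded to C5. The ring has five members: C1, C6, C5, C4 and C2. Each end of the double bond C6-C1 is separated from C4 by one atom.

As drawn, from left to right, this step is a cheletropic loss of carbon monoxide from a cyclic ketone to a diene.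

Two bonds break, both at C4: C5-C4 and C2-C4. C4 and O9 end as a molecule of two atoms, and C4-O9 rises to a triple bond; as drawn, C4 bears a formal negative charge and O9 a formal positive charge. C5 and C2 each keep their other neighbours: C5 its two hydrogens and C6, C2 its hydrogen, its methyl group and C1. In the same step, C5-C6 rises to a double bond, C1-C2 rises to a double bond, and C6-C1 drops to a single bond. The products are the open-chain diene `[CH2:5]=[CH:6]/[C:1](C)=[CH:2]/C` and carbon monoxide, `[C-]#[O+]`. C5 is now a terminal methylene end, and C2, a stereocentre in the ketone, is now a doubly bonded carbon with one hydrogen and one methyl group.

Counted from the reactant at its lowest located minimum; in this class one molecule passes through the saddle point; all at B3LYP-D3(BJ)/def2-SVP in the gas phase, the geometries and harmonic frequencies too. Vibrations keep half a quantum each even at absolute zero: the zero-point energy; its change on the way to the saddle point goes into the barrier. A correction of -2.6 kcal/mol leads from 53.1 kcal/mol in electronic energy to 50.5 kcal/mol with zero-point energy. In the 383 reactions counted for this class the median correction is -2.5 kcal/mol, four in five from -2.8 kcal/mol to -2.3 kcal/mol. Among these reactions a correction of -2.5 kcal/mol brought the electronic barrier to the one with zero-point energy, within a margin of 0.3 kcal/mol, in at least four cases in five. Here: 50.6 kcal/mol with the median correction, 50.5 kcal/mol by the calculation: 0.1 kcal/mol apart, inside the margin.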